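We stand at the reactant end of the path, with the two molecules as they are drawn on the left of the board. Let us write the whole step out with its labels: `FC(F)(F)[C:7]#[CH:1].Cl[B:3](c1ccccc1)[Cl:5]>>FC(F)(F)/[C:7](=[CH:1]/[B:3](Cl)c1ccccc1)[Cl:5]`.

On the alkyne side, C7 and C1 share a triple bond; C1 carries a hydrogen and C7 carries the trifluoromethyl group. On the boron side, B3 holds a phenyl ring and two chlorine atoms, and one of those chlorines is labelled Cl5.

As drawn, from left to right, this step is a haloboration of an alkyne, boron and the halogen adding to one side over four centres.

Now we read across to the right-hand side. There B3 is bonded to C1 and has lost Cl5, while it keeps its phenyl ring and its other chlorine. C7 carries Cl5 next to the trifluoromethyl group, and C1 and C7 are drawn with a double bond between them. So the bookkeeping is plain: C1-B3 forms, C7-Cl5 forms, and B3-Cl5 breaks, all in the same step. Two bonds form and one breaks. Those are the changes the drawing demands; how they are spaced along the path, and what they cost, the drawing leaves open.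

We need two conventions to follow them. Unless something else is named, barriers are counted from the complex of the two partners and given in electronic energy, in the gas phase, at B3LYP-D3(BJ)/def2-SVP. The bond orders are of Wiberg's kind, in the IAO basis.

With those on the board, we watch C1, B3, C7 and Cl5: once 2% of the stretch of the path in which the bonds change lies behind, the electronic energy at B3LYP-D3(BJ)/def2-SVP in the gas phase has come to 13.6 kcal/mol above the complex of the two partners; C1-B3 measures 2.40 Å (bond order 0.10), C7-Cl5 measures 2.82 Å (0.01), B3-Cl5 measures 1.79 Å (1.11).

Now to the top of the climb. Where on this stretch does the transition state lie? The transition state is reached at 33% of the stretch of the path in which the bonds change. How high does that saddle point stand? Our path carries a barrier that comes to 27.5 kcal/mol in electronic energy above the complex of the two partners at B3LYP-D3(BJ)/def2-SVP in the gas phase. Right beside it we set a barrier that comes to 29.4 kcal/mol in electronic energy above the complex of the two partners at ωB97M-V/def2-TZVP//B3LYP-D3(BJ)/def2-SVP in the gas phase.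

We stay at that saddle point and look around B3. Which of the bonds at B3 has come further? At the transition state, C1-B3 is further along than B3-Cl5. And how do the two new bonds compare there? C1-B3 is further along than C7-Cl5 at the transition state. How far have the three bonds come as a group? At the transition state the three forming and breaking bonds stand, on average, at 37% of their change in bond order; under 40% counts as early and over 60% as late, so it is early; the per cent of the stretch measures something else, the place on the way.

Let us step back and take the path as a whole. Do the bonds change together or one after the other? Along the path C1-B3 changes before B3-Cl5, and along the path C7-Cl5 and B3-Cl5 change together. Where does each bond reach the middle of its change? C1-B3 is half changed at 29% of the stretch of the path in which the bonds change; C7-Cl5 is half changed at 45% of that stretch; B3-Cl5 is half changed at 49% of that stretch. The path has a single stage.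

We go back to the board and follow Cl5, with C7 as its new partner and B3 as its old one: once 75% of the stretch of the path in which the bonds change lies behind, the electronic energy at B3LYP-D3(BJ)/def2-SVP in the gas phase has come to 2.1 kcal/mol above the complex of the two partners; C1-B3 measures 1.58 Å (bond order 0.92), C7-Cl5 measures 1.81 Å (0.94), B3-Cl5 measures 2.37 Å (0.26).

At 75% of that stretch the path is not yet at its end: the energy there lies 19.0 kcal/mol above the minimum at the product end of the path. The step as a whole has a reaction energy of -16.9 kcal/mol in electronic energy between the minima at the two ends of the path at B3LYP-D3(BJ)/def2-SVP in the gas phase.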